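`C1COC([C:7]2=[CH:4][CH2:1]C[CH2:3]2)O1`

A dioxolane ring sits on alkene carbon C7, right beside the reacting carbon C3, in the step as drawn: `C1COC([C:7]2=[CH:4][CH2:1]C[CH2:3]2)O1>>C1COC([C:7]2=[CH:3]C[CH:1]=[CH:4]2)O1.[H][H]`. As drawn, from left to right, this step is a loss of dihydrogen from a five-membered ring (a 1,4-elimination across the ring). Note to self, left side: one molecule, a cyclopentene, which means a five-membered carbon ring with one double bond, here between C7 and C4. The acetal carbon of the dioxolane ring, the one between its two oxygens, is the atom bonded to C7. Right side: two molecules, a cyclopentadiene bearing that dioxolane ring on C7, and dihydrogen. Now the reacting carbons. C3 and C1 are ring methylene carbons, each with two hydrogens on the left and one on the right. C3 is bonded to C7, which carries the substituent and no hydrogen; C1 is bonded to C4, which carries one hydrogen. New on the product side is H3-H1, the bond of dihydrogen. Gone are H3-C3 and C1-H1, one bond to hydrogen from each of those two carbons. In the ring, C3-C7 rises to a double bond, C4-C1 rises to a double bond, and C7-C4 drops to a single bond. The class is one in which one molecule becomes two; a reaction energy here is the product side's energy less the reactant side's, taken between the separate, relaxed molecules of the two sides; energies, geometries and harmonic frequencies alike come from B3LYP-D3(BJ)/def2-SVP, gas phase. In electronic energy the reaction energy is 33.1 kcal/mol, with zero-point energy 24.2 kcal/mol: this step's correction comes to -8.9 kcal/mol. Every vibration keeps some energy even at absolute zero, its zero-point energy; where one molecule splits, some of its vibrations turn into translation and rotation of the two parts, which takes from the product side's zero-point energy. Class aside, over 8,144 computed steps in which one molecule becomes two, none larger than 24 non-hydrogen atoms, the corrections have their median at -3.8 kcal/mol; -5.0 kcal/mol to -2.4 kcal/mol holds four in five; where no class is known, take 3.8 kcal/mol off the electronic reaction energy and keep a margin of 1.4 kcal/mol. In this one class 210 steps are counted: median correction -7.7 kcal/mol, four fifths of them between -8.9 kcal/mol and -7.6 kcal/mol; the step told here stands at the lower end of that range. Knowing the class sharpens the estimate: take 7.7 kcal/mol off the electronic reaction energy of a further step to reach the one with zero-point energy, margin 1.2 kcal/mol, as far as that range reaches from the median; what the margin covers is the correction's spread, not the error of a reaction energy. For this step the coarser estimate is 29.3 kcal/mol, the computed value 24.2 kcal/mol: 5.1 kcal/mol away, outside the coarser rule's margin of 1.4 kcal/mol. The class's rule, worked likewise: 33.1 kcal/mol less 7.7 kcal/mol gives 25.4 kcal/mol, 1.2 kcal/mol from the computed 24.2 kcal/mol, inside the class's margin of 1.2 kcal/mol; the nearer estimate is the class's.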